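`C[C:8]1=[N+:9]([O-:1])CCC1.C[C:5]([N+](=O)[O-])=[CH2:7]>>C[C@:8]12CCC[N:9]1[O:1][C@@:5](C)([N+](=O)[O-])[CH2:7]2`

`C[C:8]1=[N+:9]([O-:1])CCC1.C[C:5](C=O)=[CH2:7]>>C[C@@:8]12CCC[N:9]1[O:1][C@:5](C)(C=O)[CH2:7]2`

Each of the two reactions drawn here, read from left to right, is a 1,3-dipolar cycloaddition of a nitrone to an alkene.

The single change between the two structures is the group on C5: the nitro member carries a nitro group there, the formyl member a formyl group. Everything else in the two starting pairs is the same. One partner in each reaction is a cyclic nitrone, a five-membered ring of C8, N9 and three methylene carbons. It has a methyl group on C8, a double bond C8-N9, a formal positive charge on N9, and O1 bound to N9 with a formal negative charge. The other partner is an alkene: C7 is a methylene end, double-bonded to C5, and C5 bears a methyl group beside the varied group. In both members two bonds form, C8-C7 and O1-C5, while C8-N9 and C7-C5 each drop to a single bond. The varied group sits directly on C5, a reacting atom and one end of the new bond O1-C5. Each product is a neutral bicycle: the new five-membered ring of O1, N9, C8, C7 and C5 shares the C8-N9 bond with the original ring. C8 keeps its methyl group, and C5 keeps its methyl group and its nitro or formyl group.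

Gaps of 1.0 kcal/mol or less are left uncalled; one set of geometries, from B3LYP-D3(BJ)/def2-SVP, serves both levels; the kind of energy and the medium stay the same throughout: electronic energy, in the gas phase; either member's barrier starts from the separated molecules.

At M06-2X/def2-TZVP, the nitro member has a barrier of 8.2 kcal/mol and the formyl member one of 10.8 kcal/mol; between the two lies a gap of 2.6 kcal/mol, the nitro member being the lower.

The nitro member comes to a barrier of 7.2 kcal/mol at ωB97M-V/def2-TZVP, the formyl member to one of 9.4 kcal/mol, a gap of 2.2 kcal/mol with the nitro member as the lower.

The barriers move by -1.0 kcal/mol for the nitro member and by -1.4 kcal/mol for the formyl member between M06-2X/def2-TZVP and ωB97M-V/def2-TZVP; the gap, the formyl member's barrier less the nitro member's, goes from +2.6 kcal/mol to +2.2 kcal/mol: a move of 0.4 kcal/mol.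

With 268 pairs of 330 reactions of this class counted, a gap moves by 0.2 kcal/mol in the median where a barrier moves by 0.7 kcal/mol (sizes alone), and by 0.5 kcal/mol or less in eight pairs of ten; the order that is called at M06-2X/def2-TZVP, in 170 pairs, stands at ωB97M-V/def2-TZVP in 159, is turned round in none and is too close to call in 11; this pair is among those counted.

If a further pair of this class is in question, the gap at M06-2X/def2-TZVP stands for the gap at ωB97M-V/def2-TZVP, give or take 0.5 kcal/mol in eight cases of ten; a single barrier is another matter: its median move, 0.7 kcal/mol, is at least twice the gap's, 0.2 kcal/mol; none of these numbers says how accurate either level is.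

For this pair the gap's move is 0.4 kcal/mol: within the 0.5 kcal/mol of eight in ten; and the order stands: the lower barrier is the nitro member's at M06-2X/def2-TZVP and at ωB97M-V/def2-TZVP.

How often such an estimate holds was counted on some computed cases of the class; for further cases it may hold less often.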